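The alkyne `Br[C:8]#[CH:6]` carries bromine on C8 and hydrogen on C6. The boron halide `Cl[B:3](Cl)[Cl:9]` carries three chlorine atoms on B3, and Cl9 is one of them. On the other side stands a single molecule, `Cl[B:3](Cl)/[CH:6]=[C:8](/Br)[Cl:9]`.

The step drawn here, read from left to right, is a haloboration of an alkyne, boron and the halogen adding to one side over four centres.

What is that molecule? It is an alkene with a dichloroboryl group on C6 and two halogens on C8, bromine and Cl9. As drawn, the bromine and the boron are trans across the double bond.

Which bonds are new? There are two: C6-B3 forms at the carbon that bears hydrogen, and C8-Cl9 forms at the carbon that bears bromine.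

Which bond is gone? B3-Cl9 breaks, and Cl9 passes from boron to C8.

What of the link between the two carbons? C6-C8 is drawn triple in the alkyne and double in the alkene.

A reaction energy is the difference between the separate, relaxed molecules of the two sides; both levels are run on one set of geometries, from B3LYP-D3(BJ)/def2-SVP; the comparison is of electronic energies in the gas phase.

The reaction energy of this step is -21.2 kcal/mol at M06-2X/def2-TZVP, -22.7 kcal/mol at ωB97M-V/def2-TZVP: a shift of -1.5 kcal/mol.

In this class, with 62 steps counted, the shift has a median of -1.2 kcal/mol, eight of ten from -1.7 kcal/mol to -0.5 kcal/mol; this step, one of those counted, lies inside that span.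

On a further step of the class, take 1.2 kcal/mol off its reaction energy at M06-2X/def2-TZVP to estimate the one at ωB97M-V/def2-TZVP; the margin is 0.7 kcal/mol (how far the span above reaches from its median); the margin is on the shift between the two levels alone, not on how accurate either level is.

Worked on this step, -21.2 kcal/mol less 1.2 kcal/mol makes -22.4 kcal/mol, against -22.7 kcal/mol at ωB97M-V/def2-TZVP; the difference, 0.3 kcal/mol, is inside the margin.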